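The bonds to be made and broken, named by their atom labels, are read from `CC(=C\O)/[CH:1]=[N:3]/C.O=[CH2:5]>>C/C(=C\O)[CH2:1][N:3](C)[CH:5]=O`. In this step, as in every member of its class, a carbon-hydrogen bond forms, a carbon-nitrogen bond forms, a carbon-hydrogen bond breaks and a carbon-nitrogen double bond becomes a single bond; the members are steps that start from two molecules, all from a public data set and recomputed here. The class takes in which changing bonds share an atom and leaves out all else in a structure; in size the members go up to 9 non-hydrogen atoms. The imine `C/[N:3]=[CH:1]/C(C)=C/O` has its double bond between C1 and N3. C1 bears one hydrogen atom and an alkene carbon, and N3 bears a methyl group. That alkene carbon carries a methyl group of its own and is doubly bonded to a carbon that bears a hydroxyl group and a hydrogen atom. Formaldehyde, `[CH2:5]=O`, supplies the other two reacting atoms: its carbon C5 is doubly bonded to oxygen and bears two hydrogen atoms, one of which is H5. C5-H5 breaks, and the new bond C1-H5 forms. The new bond N3-C5 joins the nitrogen of the imine to the carbon of formaldehyde, and C1-N3 drops to a single bond. At the saddle point the reacting atoms C1, H5, C5 and N3 form a ring of four atoms. The product `C/C(=C\O)[CH2:1][N:3](C)[CH:5]=O` is new in two places: C1 is now a methylene group, and N3 is now an amide nitrogen, with the formyl group built on C5 as its new substituent. Barriers from the separated molecules, in electronic energy, in the gas phase, on geometries optimised at B3LYP-D3(BJ)/def2-SVP. 45.7 kcal/mol at M06-2X/def2-TZVP, 45.8 kcal/mol at ωB97M-V/def2-TZVP: this step's barrier moves by +0.1 kcal/mol between the two. The class's own record, 32 steps computed alike: a median move of +0.1 kcal/mol, eight of ten from -1.1 kcal/mol to +0.7 kcal/mol: this step lies inside that span. +0.1 kcal/mol: so small is the class's median move between M06-2X/def2-TZVP and ωB97M-V/def2-TZVP; for a next step of this class computed alike the allowance is what matters, 1.2 kcal/mol around the barrier at M06-2X/def2-TZVP with the median added; eight of ten or more of the counted steps lay inside. With nothing added this step's barriers at M06-2X/def2-TZVP and at ωB97M-V/def2-TZVP lie 0.1 kcal/mol apart; the class's median added gives a sum of 45.8 kcal/mol, 0.0 kcal/mol away: within the allowance. This step is itself among the 32 steps counted.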